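`C/[N:7]=[N+:1](\C)[N-:3]C.COC(=O)[CH:9]=[CH2:4]`

Where on its path does the saddle point of this step lie, and how does that stand among the steps of its class?

The ring of atoms in which the bonds change holds N7, N1, N3, C9 and C4, five atoms at the saddle point, in the reaction `C/[N:7]=[N+:1](\C)[N-:3]C.COC(=O)[CH:9]=[CH2:4]>>COC(=O)[C@@H:9]1[N:3](C)[N:1](C)[N:7](C)[CH2:4]1`. The step drawn here, read from left to right, is a 1,3-dipolar cycloaddition of an azimine to an alkene.

The azimine `C/[N:7]=[N+:1](\C)[N-:3]C` is an open chain of three nitrogens, with N7 at one end, N1 in the middle and N3 at the other end. As drawn, N7 is joined to N1 by a double bond, and N1 is joined to N3 by a single bond. N1 carries the formal positive charge and N3 the formal negative charge. Each of the three nitrogens bears one methyl group, and these are the only substituents of the chain.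

The alkene `[CH2:4]=[CH:9]C(=O)OC` is methyl acrylate, and its double bond joins C9 to C4. C4 is a methylene end with two hydrogens. C9 carries one hydrogen and the ester group, whose carbonyl carbon sits directly on C9 and whose single-bonded oxygen bears a methyl group.

Now the account of the step. The two ends of the nitrogen chain meet the two ends of the alkene. The bond N7-C4 forms, joining the nitrogen at one end to the methylene end. The bond N3-C9 forms, joining the nitrogen with the formal negative charge to the carbon with the ester group. N7-N1 drops to a single bond, and C4-C9 drops to a single bond.

The product `COC(=O)[C@H]1CN(C)N(C)N1C` is a saturated ring of five atoms, made of three adjacent nitrogens and two carbons, and it carries no formal charges. Each ring nitrogen still bears its methyl group. The ring methylene lies between a nitrogen and the ring carbon that holds the ester group, and that carbon is a stereocentre as drawn. The transition state of this step is endo, with the ester carbonyl group s-cis to the reacting C4-C9 double bond.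

A bond's progress is the share made of its change in Wiberg bond order from end to end of the path; the energies, electronic, in the gas phase, at B3LYP-D3(BJ)/def2-SVP, count from the complex of the two partners. 17.6 kcal/mol up to the saddle point, -16.2 kcal/mol from end to end of the path. At the saddle point N7-C4 measures 1.87 Å (bond order 0.54) and N3-C9 measures 2.39 Å (bond order 0.26). The 45 steps of its class, computed alike, have a median of 39% for how far the two forming bonds have come at the saddle point, and eight of ten lie between 35% and 41%; here it is 41% on the mean: this step lies at the upper edge of that span, within a point of its end. Halved at the median of their reaction energies, -26.9 kcal/mol, these steps show a median of 38% at the saddle points of the more downhill half and of 40% in the other half: in this class the bonds have come less far at the saddle points of the more downhill steps; this step is of the less downhill half. Beside two other classes computed alike, from the most downhill on, each with its median reaction energy and the median of how far the bonds have come at its saddle points: a Diels-Alder reaction, 3,848 steps: -34.9 kcal/mol, 35%; this step's class, 45 steps: -26.9 kcal/mol, 39%; a [1,5]-sigmatropic shift of a silyl group around a cyclopentadiene ring, 152 steps: +1.4 kcal/mol, 51%. In this step's class the bonds have come within 4 points of the class's median in eight of ten or more of the steps: so much to allow for on a next step of the class; less far the more downhill that next step is.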